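The ring of atoms in which the bonds change has five members at the transition state, and the reaction as drawn shows where they come from: `[CH:1]#[N+:6][NH-:2].CC(C)(C)[CH:3]=[CH2:9]>>CC(C)(C)[C@H:3]1[CH:1]=[N:6][NH:2][CH2:9]1`. Two molecules stand on the left. The first is a chain of three heavy atoms, C1, N6 and N2, the parent nitrile imine: C1 carries one hydrogen and a triple bond to N6, N6 carries a formal plus charge, and N2 carries one hydrogen and a formal minus charge. The second is an alkene with a tert-butyl group on C3 and a methylene end at C9.

Which end of the chain goes to which alkene carbon? The drawn product settles that. C1 is joined to C3, the carbon with the tert-butyl group, and N2 is joined to C9, the methylene end. Those are the two bonds that form, and they close a five-membered ring that runs C3, C1, N6, N2, C9 and back to C3.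

The rest of the product reads off the same way. The triple bond C1-N6 drops to a double bond, and C3-C9 drops to a single bond. N6-N2 is drawn as a single bond on both sides. The formal charges are gone in the product, N2 ends up as a ring nitrogen with its hydrogen, and C3 is a stereocentre as drawn. Nothing leaves: every atom of the two molecules ends up in the one product. The question left for anyone planning this reaction is how high the barrier stands.

Each number in a solvent rests on single points at the gas-phase geometries, in electronic energy at B3LYP-D3(BJ)/def2-SVP, and is set against the gas phase; the barrier is counted from the complex of the two partners; up to 0.5 kcal/mol counts as about the same. The saddle point in question is the one at which C1 meets C3 and N2 meets C9. The calculation gives this step a barrier of 12.1 kcal/mol in the gas phase. C3 carries the tert-butyl group on both sides of that saddle point. For acetonitrile, the conductor-like model raises the barrier by 1.3 kcal/mol; SMD raises it by 0.8 kcal/mol. For toluene, the conductor-like model raises the barrier by 0.7 kcal/mol; SMD raises it by 0.3 kcal/mol: the second counts as about the same as in the gas phase. Of the two solvents in the conductor-like model, acetonitrile gives the higher barrier, by 0.6 kcal/mol. By charge is meant the IAO charge. The labelled atoms are C1 and N6 of the drawn triple bond, N2 at the far end of the chain, and C3 and C9 of the drawn double bond; at them C1-C3 and N2-C9 form, C1-N6 drops to a double bond and C3-C9 drops to a single bond. Signs aside, the labelled atoms bear 0.24 e less charge at the transition state than at the reactant end of the path. Of every 100 steps computed alike whose labelled atoms bear over 0.10 e less charge, signs aside, at the transition state, acetonitrile in the conductor-like model lowers the barrier in 31, leaves it about the same in 36 and raises it in 33: this step is one of the 33 with the higher barrier; in SMD acetonitrile raises this step's barrier.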